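`C[c:8]1cccc(CO)[c:4]1[NH:7][C:2](=[O:1])[c:5]1ccc(-c2cc(Cl)ccc2Cl)[o:3]1`

Both sides of this step hold the same bonds: C2 carries O1, C5 and N7, and N7 carries H7 and the ring carbon C4. Here is the drawing, alike at start and end: `C[c:8]1cccc(CO)[c:4]1[NH:7][C:2](=[O:1])[c:5]1ccc(-c2cc(Cl)ccc2Cl)[o:3]1`. The step is a turn about the carbon-nitrogen bond in an N-aryl amide. The moving part is C2-N7, with the carbonyl and its furan ring on one end and the benzene ring on the other. That benzene ring has a methyl group at C8, on one flank of C4, and a hydroxymethyl group on the other flank. The furan ring joins C2 through C5, its ring oxygen O3 sits beside that carbon, and its far end bears a chlorinated benzene ring. The origin of energies and coordinates is OrbMol v2 (a neural network potential).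

The drawing leaves several things open. Which group faces O1 at each end? Does C2-N7 stretch on the way over? Does N7 keep its shape or fold? Does the benzene ring on N7 turn against the amide? Does the furan ring ride along, and what becomes of the contact between H7 and O3? How far apart do the two ends lie in energy, and how tall is the pass between them?

Start with the ends. Before the turn C4 stands on the side of O1, and after the turn H7 does. The torsion O1-C2-N7-H7 goes from about 165° through 49° at the saddle to about -15°. At the saddle point the torsion O1-C2-N7-C4 comes to -70°; it is about 5° before the turn and about 170° after the turn. At the transition state both groups on N7 lean toward O1, one on each face of the carbonyl plane.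

Now the amide core. At the saddle point C2-N7 comes to 1.44 Å; it is 1.36 Å before the turn and 1.37 Å after the turn. At the transition state the angle sum at N7 comes to about 330°; it is 357° before the turn and 360° after the turn. C2-O1 goes from 1.22 Å through 1.21 Å in the transition state to 1.21 Å. The twist about C4-N7 (zero when flat) goes from about 60° before the turn to about 85° in the transition state and to about 60° after the turn.

On the furan end, C2-C5 turns as well on the way. At the transition state C2-C5 comes to 1.47 Å; it is 1.48 Å before the turn and 1.48 Å after the turn. Before the turn the contact H7···O3 is 2.3 Å, at the saddle point 3.5 Å, after the turn 4.4 Å. OrbMol v2 aims to copy ωB97M-V/def2-TZVPD. Now for the energies at the three points. Gas-phase electronic energy is meant, counted from the starting form. The path climbs to a saddle point 17.8 kcal/mol above the start. A single starting conformer underlies the barrier. The second minimum sits 6.1 kcal/mol above the first. That leaves 11.7 kcal/mol for the reverse step. Only one of the two paths over the top was calculated.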